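`C[Si](C)(C)O[C:4]1=[CH:6][C@@H:9](C)[S:8](=O)(=O)[CH2:5]1>>C[Si](C)(C)O[C:4](/[CH:6]=[CH:9]/C)=[CH2:5].O=[S:8]=O`

`C[C@H:9]1[CH:6]=[C:4](c2cccc(C#N)c2)[CH2:5][S:8]1(=O)=O>>C/[CH:9]=[CH:6]/[C:4](c1cccc(C#N)c1)=[CH2:5].O=[S:8]=O`

Taken from left to right as drawn, each of the two reactions is a cheletropic loss of sulfur dioxide from a 3-sulfolene to a diene.

Common to the trimethylsiloxy member and the 3-cyanophenyl member is the frame: on the left-hand side stands one molecule, a five-membered ring of four carbon atoms and one sulfur atom; on the right-hand side stand two molecules, an open-chain diene and sulfur dioxide. In the ring, S8 carries two oxygens and is bonded to C5 and C9; C9 bears the methyl group, C5 is a methylene carbon, and C4 is joined to C6 by the ring's double bond. The bonds C9-S8 and C5-S8 break and are gone from the right-hand side, where S8 and its two oxygens make up the sulfur dioxide. The right-hand side has a C9-C6 double bond and a C4-C5 double bond that the left-hand side lacks, and C6-C4 drops to a single bond. The diene chain runs C5, C4, C6, C9, with C5 as a methylene end and the methyl group on C9. One group is changed: C4 is bonded to the oxygen of the trimethylsiloxy group in the trimethylsiloxy member and to a ring carbon of the 3-cyanophenyl group in the 3-cyanophenyl member. On each side this group stands on C4, an atom whose bonds change, with C5 and C6 as its neighbours; on the left-hand side, C4 is one atom removed from S8.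

One definition serves both members: right-hand side less left-hand side, taken between the separate, relaxed molecules of the two sides; a difference of 1.0 kcal/mol or less is too close to call; above that, the lower reaction energy is the more negative or less positive one; gas phase and electronic energy are common to the four reaction energies; the four numbers rest on the structures optimised at B3LYP-D3(BJ)/def2-SVP.

At B3LYP-D3(BJ)/def2-SVP, 8.6 kcal/mol is computed as the reaction energy of the trimethylsiloxy member, 9.2 kcal/mol as that of the 3-cyanophenyl member; neither is named as the lower, since 0.6 kcal/mol is too close to call.

For the reaction energy at B3LYP-D3(BJ)/def2-TZVP the calculation returns 11.5 kcal/mol for the trimethylsiloxy member and 13.0 kcal/mol for the 3-cyanophenyl member; the trimethylsiloxy member's reaction energy is the lower of the two, by 1.5 kcal/mol.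

The difference, the 3-cyanophenyl member's reaction energy less the trimethylsiloxy member's, is what a formal exchange would cost or give: the 3-cyanophenyl member's reaction forwards together with the trimethylsiloxy member's backwards.

As the level changes, the trimethylsiloxy member's reaction energy shifts by +2.9 kcal/mol, the 3-cyanophenyl member's by +3.8 kcal/mol; with its sign, the difference is +0.6 kcal/mol before and +1.5 kcal/mol after the change, 0.9 kcal/mol apart.

The count for this class covers 438 pairs built from 294 reactions: signs aside, the median is 4.2 kcal/mol for a reaction energy's shift and 0.6 kcal/mol for a difference's change, and 1.3 kcal/mol bounds the change in eight pairs out of ten; a lower member is named at B3LYP-D3(BJ)/def2-SVP in 330 pairs; at B3LYP-D3(BJ)/def2-TZVP that member stays lower in 299, gives way in none, and the call is too close in 31; this pair was itself counted for the class.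

In the case of one more pair from this class, the difference at B3LYP-D3(BJ)/def2-TZVP can be put equal to the one at B3LYP-D3(BJ)/def2-SVP, a rule that is off by 1.3 kcal/mol or less eight times out of ten; the ranking is kept in 299 of 330 ranked pairs; single reaction energies are shifted at least twice as much, 4.2 kcal/mol against 0.6 kcal/mol in the median; agreement between the two settings is counted; the accuracy of either level is a separate matter.

Held against that rule, this pair's difference changes by 0.9 kcal/mol, within the rule's 1.3 kcal/mol; at B3LYP-D3(BJ)/def2-SVP no lower member can be named, while at B3LYP-D3(BJ)/def2-TZVP the trimethylsiloxy member lies lower.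

How often such an estimate holds was counted on some computed cases of the class; for further cases it may hold less often.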